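`COC(=O)[N-:9][N+:6](C)=[CH2:2].C1CC1[C:5]#[CH:7]>>COC(=O)[N:9]1[N:6](C)[CH2:2][C:5](C2CC2)=[CH:7]1`

`COC(=O)[N-:9][N+:6](C)=[CH2:2].COC[C:5]#[CH:7]>>COC[C:5]1=[CH:7][N:9](C(=O)OC)[N:6](C)[CH2:2]1`

One class holds both reactions shown: taken from left to right as drawn, either one is a 1,3-dipolar cycloaddition of an azomethine imine to an alkyne.

In the cyclopropyl member and the methoxymethyl member alike, the left-hand side holds the same azomethine imine: a chain of C2, N6 and N9, with a methylene end at C2, a methyl group on N6, a methoxycarbonyl group on N9, a formal plus on N6 and a formal minus on N9. Beside it stands a terminal alkyne, C5 joined to C7, with the hydrogen on C7. The right-hand side is one molecule holding a five-membered ring. Going round that ring, the atoms are N9, N6, C2, C5 and C7. Two new bonds close it: C2-C5 and N9-C7. No link between two atoms is gone. C2-N6 drops to a single bond, and C5-C7 is triple on the left and double on the right. The right-hand side carries neither formal charge. The one changed group is the substituent on C5: a cyclopropyl ring in the cyclopropyl member, a methoxymethyl group, attached through its methylene carbon, in the methoxymethyl member. On both sides it stands directly on C5, an atom whose bonds change.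

Lower means further towards the negative; at 1.0 kcal/mol or less apart, two reaction energies are too close to call; neither the kind of energy nor the medium changes: each number is an electronic reaction energy in the gas phase; one definition serves both members: right-hand side less left-hand side, taken between the separate, relaxed molecules of the two sides; the structures of reactants and products were optimised once, at B3LYP-D3(BJ)/def2-SVP, and both levels use them. The cyclopropyl member has a reaction energy of -60.6 kcal/mol at B3LYP/def2-SVP, the methoxymethyl member one of -63.7 kcal/mol, so that the methoxymethyl member lies 3.1 kcal/mol lower. The reaction energies at B3LYP-D3(BJ)/def2-SVP are -67.4 kcal/mol (the cyclopropyl member) and -70.8 kcal/mol (the methoxymethyl member); the methoxymethyl member's reaction energy is the lower of the two, by 3.4 kcal/mol. The difference, the methoxymethyl member's reaction energy less the cyclopropyl member's, is what a formal exchange would cost or give: the methoxymethyl member's reaction forwards together with the cyclopropyl member's backwards. From B3LYP/def2-SVP to B3LYP-D3(BJ)/def2-SVP, -6.8 kcal/mol is the shift of the cyclopropyl member's reaction energy and -7.1 kcal/mol that of the methoxymethyl member's; with its sign, the difference is -3.1 kcal/mol before and -3.4 kcal/mol after the change, 0.3 kcal/mol apart. For 263 counted pairs from 257 reactions of the class, this change of level shifts a reaction energy by 7.6 kcal/mol and the difference within a pair by 0.6 kcal/mol, median sizes; in eight pairs out of ten the difference changes by at most 0.9 kcal/mol; a lower member is named at B3LYP/def2-SVP in 214 pairs; at B3LYP-D3(BJ)/def2-SVP that member stays lower in 193, gives way in none, and the call is too close in 21; the pairs counted for the class include this pair. Looking ahead to the next pair of this class, carry the difference at B3LYP/def2-SVP over unchanged; eight times out of ten the difference at B3LYP-D3(BJ)/def2-SVP lies within 0.9 kcal/mol of that; of the 214 ranked pairs the ranking survives in 193; single reaction energies are shifted at least twice as much, 7.6 kcal/mol against 0.6 kcal/mol in the median; the accuracy of either level is not what these counts test. For this pair the rule is off by 0.3 kcal/mol, a miss within the 0.9 kcal/mol that covers eight pairs in ten; the methoxymethyl member stays the lower member, at B3LYP/def2-SVP and at B3LYP-D3(BJ)/def2-SVP.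

How often such an estimate holds was counted on some computed cases of the class; for further cases it may hold less often.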